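Look at this step with me: `c1c(ccc(C(=O)[CH:1]/[C:9](C(O)=O)=[CH:2]\c2ccc(cc2)O)c1)O.[CH2:4]=[CH:3]C#N>>c1cc(/[CH:2]=[C:9](/C(=O)O)[C@@H:1]([CH2:4][CH:3]C#N)C(c2ccc(cc2)O)=O)ccc1O`. What strikes you on seeing it? The forecaster thought at once of a carbon-centred radical meeting an alkene, with no ions involved. As drawn, the step is an attack of a carbon radical on an alkene with an acceptor group.

Which bonds must change? Read the drawing yourself. One new bond, C1-C4, forms, and C4-C3 falls to a single bond. C1 carries the aryl ketone and is joined to C9. C9 carries the carboxylic acid group, C2 carries a hydroxyphenyl ring, and C3 carries the cyano group.

Now follow the reasoning. The forecaster reasoned that the unpaired electron on C1 should attack the terminal carbon C4, moving the spin onto C3. How good a radical did it see in the substrate? The forecaster judged the attacking radical unusually well stabilised. It reasoned that spin should spread from C1 onto the carbonyl oxygen, and that spin should also reach through C9 and C2 into the hydroxyphenyl ring. The forecaster argued that the new bond would give up nearly all of that delocalisation, while the product radical would have the help of one cyano group alone. It concluded that the step should be only mildly exothermic or close to thermoneutral.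

What would that do to the barrier? The forecaster expected the low driving force to raise it considerably above that of a simple alkyl radical. It reasoned that the radical would be fairly electrophilic and the acrylonitrile electron-poor, so polar assistance should be weak.

And the forming bond? The forecaster reasoned that a weakly exothermic step should have a moderately late transition state. It expected C1-C4 there to be a little shorter than in the addition of a reactive alkyl radical.

Now the calculation. Barriers count from the complex of the two partners, as gas-phase electronic energy. The origin of both geometries and energies is OrbMol v2, which is a neural network potential.

How high is the climb? The calculation gives a barrier of 17.8 kcal/mol. The blind guess of 14.0 kcal/mol for the barrier came out 3.8 kcal/mol too low. The step as a whole comes with a reaction energy that comes to -8.7 kcal/mol from start to end of the path. The start is one located arrangement of the partners, in one conformer, which need not be the lowest.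

Now the geometry, picture by picture. The two partners have a C4-C3 length of 1.33 Å at the start of the path, C9-C1 measuring 1.38 Å at the path's reactant end and C9-C2 measuring 1.40 Å at the path's start. On the other side stands C1-C4 measuring 1.54 Å at the path's end, next to C4-C3 measuring 1.49 Å at the end of the path. Alongside them come C9-C1 measuring 1.51 Å at the end of the path and C9-C2 measuring 1.33 Å at the path's end.

And the saddle point itself? The optimised structure has C4-C3 of length 1.37 Å in the transition state, C9-C1 measuring 1.45 Å in the transition state and C9-C2 measuring 1.36 Å in the transition state. The new bond comes in with C1-C4 measuring 2.15 Å in the transition state. The forecast of 2.20 Å for C1-C4 came out 0.05 Å too long. The potential mimics ωB97M-V in def2-TZVPD.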